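What happens to the bonds in `C/[N+:1]([CH2-:4])=[CH:5]\C#N.N#CC[N:2]=[CH2:8]>>C[N:1]1[CH2:4][N:2](CC#N)[CH2:8][C@H:5]1C#N`, and how high is the barrier of this step?

Partner A is `[CH2-:4]/[N+:1](C)=[CH:5]/C#N`, which bears N1, C4 and C5, and partner B is `[CH2:8]=[N:2]CC#N`, which bears N2 and C8. Partner A has the HOMO of partner A at -5.3 eV at B3LYP-D3(BJ)/def2-SVP and the LUMO of partner A at -1.5 eV at B3LYP-D3(BJ)/def2-SVP. Partner B has the HOMO of partner B at -7.8 eV at B3LYP-D3(BJ)/def2-SVP and the LUMO of partner B at -1.2 eV at B3LYP-D3(BJ)/def2-SVP. Which pairing of an occupied with an empty orbital lies closer? The gap from the HOMO of partner B to the LUMO of partner A at B3LYP-D3(BJ)/def2-SVP, 6.3 eV, is larger than the gap from the HOMO of partner A to the LUMO of partner B at B3LYP-D3(BJ)/def2-SVP, 4.1 eV.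

As drawn, from left to right, this step is a 1,3-dipolar cycloaddition of an azomethine ylide to an imine. Partner A carries a positive formal charge on N1 and a negative one on C4. N1 also bears the methyl group, and C5 bears the cyano group and one hydrogen. In partner B, N2 bears the cyanomethyl group and C8 is a methylene end. Two bonds must form: C5-C8 joins the cyano-bearing carbon to that methylene end, and C4-N2 joins the methylene end of partner A to the imine nitrogen. The imine double bond C8-N2 drops to a single bond, and so does the ylide's N1-C5 double bond. The drawn product holds a five-membered ring with two nitrogen atoms.

Has one new bond come further than the other at the transition state, and where on the path does that point lie? Charges are IAO charges and bond orders are Wiberg bond orders in the IAO basis, at B3LYP-D3(BJ)/def2-SVP. The optimised structure, endo in shape, has 2.28 Å for C5-C8 and 2.22 Å for C4-N2 at the transition state. The new bonds carry a bond order of 0.34 for C5-C8 and a bond order of 0.30 for C4-N2. Beside them stand a bond order of 1.59 for C8-N2 and a bond order of 1.44 for C4-N1. At the transition state, C5-C8 and C4-N2 are about equally far along. The two forming bonds have made 30% of their change in bond order on average at the transition state, and this is an early transition state. The path has a single stage.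

Which partner gives up electrons on the way there? Partner A has given up 0.17 e of charge at the transition state, and partner B has taken up 0.17 e of charge at the transition state.

What does it cost to bend the two molecules into this arrangement, and what is returned? The level is ωB97M-V/def2-TZVP//B3LYP-D3(BJ)/def2-SVP in the gas phase, the energies are given in free energy (low modes after Grimme, 1 atm) and a barrier is counted from the separated molecules, unless something else is named. For the bending, the electronic distortion energy of partner B at B3LYP-D3(BJ)/def2-SVP in the gas phase, 5.6 kcal/mol, is smaller than that of partner A, 10.4 kcal/mol. Against that cost stands an electronic interaction energy of -21.5 kcal/mol between the two distorted partners at the transition state at B3LYP-D3(BJ)/def2-SVP in the gas phase.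

How high is the step, then, and where does it end? The calculation gives a barrier of 12.9 kcal/mol at ωB97M-V/def2-TZVP//B3LYP-D3(BJ)/def2-SVP in the gas phase, in free energy (low modes after Grimme, 1 atm), above the separated molecules. The ring product lies at the end of the path, with a reaction energy of -38.4 kcal/mol at ωB97M-V/def2-TZVP//B3LYP-D3(BJ)/def2-SVP in the gas phase, in free energy (low modes after Grimme, 1 atm), between the separate, relaxed molecules of the two sides.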